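`[BH3-:9][NH3+:3].C[C@H](C(F)F)[CH:6]=[O:8]>>[BH2:9][NH2:3].C[C@H](C(F)F)[CH2:6][OH:8]`

`[BH3-:9][NH3+:3].C[C@H](c1ccc(Br)cc1)[CH:6]=[O:8]>>[BH2:9][NH2:3].C[C@H](c1ccc(Br)cc1)[CH2:6][OH:8]`

The pair shown is made of two reactions of a single class: from left to right as drawn, a transfer of two hydrogens from an amine borane to a carbonyl group each time.

The difluoromethyl member and the 4-bromophenyl member start from the same amine borane, and the same named atoms change their bonds in both. On the left-hand side of each reaction stand that amine borane, with H9 on B9 and H3 on N3, and an aldehyde, whose carbon C6 is double-bonded to O8. On the right-hand side stand the compound of B9 and N3, with two hydrogens on each of these atoms, and a primary alcohol. Two bonds are new on the right-hand side: H9-C6 and H3-O8. Two are gone: B9-H9 and H3-N3. C6-O8 drops to a single bond. The one group changed is the difluoromethyl group of the difluoromethyl member, which is the 4-bromophenyl group in the 4-bromophenyl member. On both sides it is attached to the carbon next to C6, one atom away from C6 and on no atom whose bonds change. In the 4-bromophenyl group, a ring of six carbons, the bromine stands opposite the point of attachment; in the difluoromethyl group, both fluorines stand on the carbon attached there.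

Which member has the lower, that is the more negative, reaction energy is said only for differences above 1.0 kcal/mol; the four numbers rest on the structures optimised in the gas phase; only the medium changes; the reaction energies stay electronic and at B3LYP-D3(BJ)/def2-SVP; a reaction energy is, for both members, the difference between the separate, relaxed molecules of the two sides, left-hand side subtracted from right-hand side.

In the gas phase the difluoromethyl member shows a reaction energy of -25.0 kcal/mol, the 4-bromophenyl member one of -22.6 kcal/mol, so that the difluoromethyl member lies 2.4 kcal/mol lower.

In a conductor-like polarizable continuum model of acetonitrile, -13.8 kcal/mol is computed as the reaction energy of the difluoromethyl member, -11.4 kcal/mol as that of the 4-bromophenyl member; the two differ by 2.4 kcal/mol, with the difluoromethyl member the lower.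

Run the 4-bromophenyl member's reaction forwards and the difluoromethyl member's backwards, on paper: the energy of that exchange is the 4-bromophenyl member's reaction energy less the difluoromethyl member's.

The difluoromethyl member's reaction energy shifts by +11.2 kcal/mol between the gas phase and the conductor-like model of acetonitrile; the 4-bromophenyl member's shifts by +11.2 kcal/mol: the difference stays at +2.4 kcal/mol, the same to the tenth.

Within the class (271 counted pairs from 249 reactions), a reaction energy shifts by 10.4 kcal/mol in the median, a difference by 0.6 kcal/mol (sizes only); eight in ten differences change by 1.3 kcal/mol at most; a lower member can be named in the gas phase in 198 pairs: in the conductor-like model of acetonitrile the same member is lower in 183, the other in 1, and the call is too close in 14; this pair was itself counted.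

If a further pair from the class is to be judged, carry the difference in the gas phase over unchanged; eight times out of ten the difference in the conductor-like model of acetonitrile lies within 1.3 kcal/mol of that; the lower member stays the lower in 183 of 198 pairs that can be ranked; for a single reaction energy the median shift is 10.4 kcal/mol, two times the difference's 0.6 kcal/mol or more; the counts compare one setting with the other and give no verdict on the continuum model.

In this pair the difference is the same to the tenth at both settings, within the rule's 1.3 kcal/mol; and the difluoromethyl member keeps the lower reaction energy from the gas phase to the conductor-like model of acetonitrile.

How often such an estimate holds was counted on some computed cases of the class; for further cases it may hold less often.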